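`CC[C:4]#[N+:1][CH2-:6].O=[N+]([O-])c1ccc([C:2]#[CH:7])cc1>>CC[C:4]1=[N:1][CH2:6][CH:7]=[C:2]1c1ccc([N+](=O)[O-])cc1`

`CC[C:4]#[N+:1][CH2-:6].COc1ccc([C:2]#[CH:7])cc1>>CC[C:4]1=[N:1][CH2:6][CH:7]=[C:2]1c1ccc(OC)cc1`

The pair shown is made of two reactions of a single class: each time, from left to right as drawn, a 1,3-dipolar cycloaddition of a nitrile ylide to an alkyne.

The 4-nitrophenyl member carries a nitro group where the 4-methoxyphenyl member carries a methoxy group, and this is the single change between the two reactions. Two molecules stand on the left-hand side of each reaction. One is the same nitrile ylide in both members: C4 bears an ethyl group and is triply bonded to N1, which has the positive formal charge, and N1 is bonded to C6, a methylene end with the negative formal charge. The other is a terminal alkyne, in which C2 bears the substituted phenyl ring and C7 bears a hydrogen. One molecule stands on the right-hand side, with a five-membered ring made of C4, N1, C6, C7 and C2. Two bonds form in each reaction: C4-C2 and C6-C7. The triple bond between C2 and C7 is gone, and a double bond joins these atoms in the ring. The carbon-nitrogen triple bond is drawn as a double bond on the right-hand side, and the formal charges on N1 and C6 are gone. The changed group stands on the phenyl ring, para to the ring carbon bonded to C2. On each side it lies further off from the atoms whose bonds change, with the phenyl ring between it and C2.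

The same structures, those optimised at B3LYP-D3(BJ)/def2-SVP, are used at both levels; gas phase and electronic energy are common to the four reaction energies; which member has the lower, that is the more negative, reaction energy is said only for differences above 1.0 kcal/mol; one definition serves both members: right-hand side less left-hand side, taken between the separate, relaxed molecules of the two sides.

At B3LYP-D3(BJ)/def2-SVP the 4-nitrophenyl member shows a reaction energy of -92.7 kcal/mol, the 4-methoxyphenyl member one of -91.7 kcal/mol: too close to call, the difference being 1.0 kcal/mol.

The 4-nitrophenyl member's reaction energy at B3LYP-D3(BJ)/def2-TZVP amounts to -87.1 kcal/mol, the 4-methoxyphenyl member's to -86.0 kcal/mol, so that the 4-nitrophenyl member lies 1.1 kcal/mol lower.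

Subtracting the 4-nitrophenyl member's reaction energy from the 4-methoxyphenyl member's gives the energy of a formal exchange: the 4-methoxyphenyl member's reaction forwards, the 4-nitrophenyl member's backwards.

Putting B3LYP-D3(BJ)/def2-TZVP in place of B3LYP-D3(BJ)/def2-SVP shifts the 4-nitrophenyl member's reaction energy by +5.6 kcal/mol and the 4-methoxyphenyl member's by +5.7 kcal/mol: the difference goes from +1.0 kcal/mol to +1.1 kcal/mol, a change of 0.1 kcal/mol.

From 187 reactions of this class 175 pairs were formed and counted: the median shift of a reaction energy is 5.7 kcal/mol in size, the median change of a difference 0.3 kcal/mol; eight in ten differences change by 0.6 kcal/mol or less; a lower member is named at B3LYP-D3(BJ)/def2-SVP in 99 pairs; at B3LYP-D3(BJ)/def2-TZVP that member stays lower in 85, gives way in none, and the call is too close in 14; this pair is one of the pairs counted for the class.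

Looking ahead to the next pair of this class, the difference at B3LYP-D3(BJ)/def2-TZVP can be put equal to the one at B3LYP-D3(BJ)/def2-SVP, a rule that is off by 0.6 kcal/mol or less eight times out of ten; the ranking is kept in 85 of 99 ranked pairs; a difference changes by 0.3 kcal/mol in the median, a reaction energy on its own shifts by 5.7 kcal/mol: at least twice as much; the accuracy of either level is not what these counts test.

This pair: a change of 0.1 kcal/mol in the difference, within the 0.6 kcal/mol that covers eight pairs in ten; and a ranking is possible at B3LYP-D3(BJ)/def2-TZVP (the 4-nitrophenyl member lower) but not at B3LYP-D3(BJ)/def2-SVP.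

How often such an estimate holds was counted on some computed cases of the class; for further cases it may hold less often.

B3LYP-D3(BJ)/def2-TZVP puts the reaction energies too high: on the same geometries ωB97M-V/def2-TZVP gives -96.5 kcal/mol for the 4-nitrophenyl member and -95.5 kcal/mol for the 4-methoxyphenyl member.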